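`CC[C@@:5]1(C2OCCO2)[CH2:1][C:8](=O)[O:3]1`

What sits on the reacting atoms? C5 carries an ethyl group and a dioxolane ring, attached through the ring carbon between the two oxygens. C1, bonded to C5, is a plain methylene carbon. C8 is the carbonyl carbon of the lactone. O3 is the ring oxygen, and it bridges C8 and C5. So C5, C1, C8 and O3 make a four-membered ring. C5 is also the stereocentre of the reactant. I write the step down before I say anything else about it: `CC[C@@:5]1(C2OCCO2)[CH2:1][C:8](=O)[O:3]1>>CC[C:5](C1OCCO1)=[CH2:1].O=[C:8]=[O:3]`.

As drawn, from left to right, this step is a loss of carbon dioxide from a beta-lactone ([2+2] cycloreversion to an alkene).

I read the changes off the two sides. C1-C8 breaks. C5-O3 breaks. C1-C5 rises to a double bond. O3-C8 rises to a double bond. C8 and its two oxygens leave as carbon dioxide. The alkene keeps the ethyl group and the dioxolane ring on C5, and C1 becomes a methylene end. No bond of the ethyl group or the dioxolane ring changes. All four bonds that change belong to the one four-membered ring.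

Next I set down what the forecaster expected from these structures. The forecaster expected a single transition state and no intermediate, so the path should run in one stage. The forecaster thought that the two cleavages would be far from synchronous. The forecaster reasoned that C5-O3 would stretch first because it should be the weaker bond. The forecaster pictured positive character building on the fully substituted C5 and negative charge shared by the departing oxygen and the carbonyl. The ethyl group should help that centre. C1-C8 should lag, and the methylene carbon should take on alkene character only once the charge separation had developed. The forecaster expected a strongly exothermic step, and it reasoned that this would pull the transition state toward the reactant side. It argued that both bonds would have to stretch, and it concluded that the transition state would be central. The forecaster expected a barrier of a definite height for a fully substituted lactone of this type.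

Now I walk the path from the reactant end. I fix the convention now: barriers are counted from the minimum at the reactant end of the path; unless something else is named they are given in electronic energy, in the gas phase, at B3LYP-D3(BJ)/def2-SVP. The overall shape comes next. The blind forecast that the path would run in one stage holds: the path runs in one stage.

For the bonds I need one more convention: the bond orders are of Wiberg's kind, in the IAO basis and the charges are IAO charges. The atoms to watch are C5, O3, C1 and C8, and I read the two breaking bonds on the climb. 50% into the stretch of the path in which the bonds change, the electronic energy at B3LYP-D3(BJ)/def2-SVP in the gas phase stands at 34.3 kcal/mol above the minimum at the reactant end of the path; C1-C8 is 1.72 Å long (bond order 0.66), C5-O3 is 2.18 Å long (0.23).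

Where does the transition state lie? The transition state lies at 55% of the stretch of the path in which the bonds change. The blind forecast that the transition state would be central does not hold: judged by how far the bond changes have come, the transition state is late.

How high is that top? The calculation finds a 34.9 kcal/mol barrier in electronic energy above the minimum at the reactant end of the path at B3LYP-D3(BJ)/def2-SVP in the gas phase. Right beside it stands a 40.1 kcal/mol barrier in electronic energy above the minimum at the reactant end of the path at ωB97M-V/def2-TZVP//B3LYP-D3(BJ)/def2-SVP in the gas phase. On the height, the blind forecast of 36.0 kcal/mol for the barrier in electronic energy above the minimum at the reactant end of the path at B3LYP-D3(BJ)/def2-SVP in the gas phase was 1.1 kcal/mol too high, which counts as a hit.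

Do the two ring bonds change together or one after the other? I mark where each bond stands in its own change. C5-O3 reaches half of its change at 38% of the stretch of the path in which the bonds change, and C1-C8 reaches half of its change at 61% of that stretch. C5-O3 is further along than C1-C8 at the transition state. As for the sequence, the blind forecast that C5-O3 would change before C1-C8 along the path holds: along the path C5-O3 changes before C1-C8.

I go past the top now and read the same two bonds once more. 99% into the stretch of the path in which the bonds change, the electronic energy at B3LYP-D3(BJ)/def2-SVP in the gas phase stands at 12.0 kcal/mol above the minimum at the reactant end of the path; C1-C8 is 2.27 Å long (bond order 0.09), C5-O3 is 2.45 Å long (0.01). The point at 99% of that stretch is not the path's end: its energy stands 21.2 kcal/mol above the minimum at the product end of the path. The step as a whole carries a reaction energy of -9.2 kcal/mol in electronic energy between the minima at the two ends of the path at B3LYP-D3(BJ)/def2-SVP in the gas phase.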